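In `C/[CH:7]=[CH:2]\[CH2:1][SiH3:5]>>C[C@@H:7]([CH:2]=[CH2:1])[SiH3:5]`, the silyl group Si5 sits on the methylene carbon C1, and a methyl group sits on C7, the alkene carbon at the other end of the allyl unit C1, C2, C7. The step drawn here, read from left to right, is a 1,3-silyl shift of an allylsilane. The reactant is an unbranched four-carbon chain with an internal double bond between C2 and C7, drawn with the methyl group and C1 on the same side of it. The product is a branched molecule with a terminal double bond, in which C1 is a methylene end. Si5 passes from C1 to C7: the Si5-C7 bond is new on the product side, and the Si5-C1 bond is gone. C1-C2 rises to a double bond, and C2-C7 drops to a single bond. In the product, C7 bears the silyl group, the methyl group, the vinyl group and one hydrogen; it is a stereocentre, drawn as one configuration. The two levels differ in how the energy is computed, not in the structures: the geometries are those of B3LYP-D3(BJ)/def2-SVP; each reaction energy is taken between the reactant and the product, each at its lowest located minimum; the energies are electronic, in the gas phase. For this step the calculation gives a reaction energy of 3.9 kcal/mol at B3LYP/def2-SVP and of 3.1 kcal/mol at B3LYP-D3(BJ)/def2-SVP; that is a shift of -0.8 kcal/mol. For this class (227 counted steps), the shift has a median of -2.0 kcal/mol, eight of ten from -2.8 kcal/mol to -0.7 kcal/mol; this step is among those counted and lies inside that span. As to a further step of the class, the estimate of the reaction energy at B3LYP-D3(BJ)/def2-SVP is the value at B3LYP/def2-SVP less 2.0 kcal/mol, with a margin of 1.3 kcal/mol (how far that span reaches from its median); it is the shift's spread that the margin measures: how near either level comes to the true value is another matter. Worked on this step, 3.9 kcal/mol less 2.0 kcal/mol makes 1.9 kcal/mol; the value computed at B3LYP-D3(BJ)/def2-SVP is 3.1 kcal/mol; the difference, 1.2 kcal/mol, is inside the margin.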